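`O=C(c1cccc([C:8]#[N+:7][S-:5])c1)C(F)(F)F.Br[C:4]#[CH:1]>>O=C(c1cccc(-[c:8]2[n:7][s:5][c:4](Br)[cH:1]2)c1)C(F)(F)F`

`CC(=O)c1cccc([C:8]#[N+:7][S-:5])c1.Br[C:4]#[CH:1]>>CC(=O)c1cccc(-[c:8]2[n:7][s:5][c:4](Br)[cH:1]2)c1`

The pair shown is made of two reactions of a single class: each time, from left to right as drawn, a 1,3-dipolar cycloaddition of a nitrile sulfide to an alkyne.

The single change between the two structures lies in the ketone: the trifluoroacetyl member carries a trifluoromethyl group on its carbonyl carbon, and the acetyl member carries a methyl group there. The left-hand side of each reaction holds two molecules. One is a benzene ring with two substituents in meta relation: the ketone group and the nitrile sulfide unit, whose carbon C8 is bonded to the ring and joined by a triple bond to N7, with S5 bonded to N7. The other is an alkyne, with hydrogen on C1 and bromine on C4. Each right-hand side is one molecule, and it contains a five-membered ring of one nitrogen, one sulfur and three carbons. In both members, two bonds stand on the right-hand side that the left-hand side lacks: C8-C1 forms and S5-C4 forms, and the ring closes through them. No bond between labelled atoms is gone; C8-N7 and C1-C4, each drawn triple on the left-hand side, stand as ring bonds on the right-hand side. The changed group lies further off from these atoms on both sides. The ketone group is attached to the ring carbon meta to the one bearing C8, three ring carbons separate its carbonyl carbon from C8, and the trifluoromethyl or methyl group stands on that carbonyl carbon.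

A difference of 1.0 kcal/mol or less is too close to call; above that, the lower reaction energy is the more negative or less positive one; gas phase and electronic energy are common to the four reaction energies; for both members the reaction energy is taken between the separate, relaxed molecules of the two sides, right-hand side less left-hand side; the same structures, those optimised at B3LYP-D3(BJ)/def2-SVP, are used at both levels. The trifluoroacetyl member has a reaction energy of -86.0 kcal/mol at M06-2X/def2-TZVP, the acetyl member one of -84.7 kcal/mol; the trifluoroacetyl member's reaction energy is the lower of the two, by 1.3 kcal/mol. At ωB97M-V/def2-TZVP, -93.0 kcal/mol is computed as the reaction energy of the trifluoroacetyl member, -91.7 kcal/mol as that of the acetyl member; the difference comes to 1.3 kcal/mol, and the lower value belongs to the trifluoroacetyl member. The difference, the acetyl member's reaction energy less the trifluoroacetyl member's, is what a formal exchange would cost or give: the acetyl member's reaction forwards together with the trifluoroacetyl member's backwards. On going from M06-2X/def2-TZVP to ωB97M-V/def2-TZVP the reaction energy of the trifluoroacetyl member shifts by -7.0 kcal/mol, the one of the acetyl member by -7.0 kcal/mol: the difference stays at +1.3 kcal/mol, the same to the tenth. Within the class (434 counted pairs from 325 reactions), one reaction energy shifts by 7.1 kcal/mol and a pair's difference by 0.2 kcal/mol (median sizes); in eight pairs out of ten the difference changes by 0.6 kcal/mol at most; a lower member can be named at M06-2X/def2-TZVP in 235 pairs: at ωB97M-V/def2-TZVP the same member is lower in 222, the other in none, and the call is too close in 13; this pair is one of the pairs counted for the class. If a further pair from the class is to be judged, take the difference as it stands at M06-2X/def2-TZVP and use that value at ωB97M-V/def2-TZVP: eight pairs out of ten stay within 0.6 kcal/mol; in 222 of the 235 ranked pairs the lower member stays the same; for a single reaction energy the median shift is 7.1 kcal/mol: at least twice a difference's 0.2 kcal/mol; the accuracy of either level is not what these counts test. The rule holds exactly here: the difference is the same to the tenth at both settings; at M06-2X/def2-TZVP as at ωB97M-V/def2-TZVP, the lower reaction energy belongs to the trifluoroacetyl member.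

How often such an estimate holds was counted on some computed cases of the class; for further cases it may hold less often.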